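`Fc1c[cH:6][c:4](-[c:7]2[n:12]([c:10]([CH3:11])c([cH:1]2)CN2CCN(C)CC2)-[c:3]2[cH:5]ccc[c:9]2[Cl:2])cc1`

The centre of this molecule is a pyrrole, a five-membered aromatic ring holding N12, and every other ring hangs from it: `Fc1c[cH:6][c:4](-[c:7]2[n:12]([c:10]([CH3:11])c([cH:1]2)CN2CCN(C)CC2)-[c:3]2[cH:5]ccc[c:9]2[Cl:2])cc1`. Going round the pyrrole from N12 we meet C7, then C1, then an unlabelled carbon, then C10, which bonds back to N12. Of these ring atoms, C1 alone holds a bare hydrogen. The unlabelled carbon carries a methylene link to a piperazine, a six-membered ring with two nitrogens, and the far nitrogen of that ring has a methyl group on it. C7 carries a benzene ring through C7-C4, with fluorine opposite C4. N12 carries a second benzene ring through N12-C3. A neural network potential named OrbMol v2 supplied both energies and geometries. Start and end are drawn alike, and only the shape of the molecule changes from one to the other.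

The moving part is the benzene ring on N12, which swings with N12-C3 as its axis. What happens here is a turn about the bond between two aromatic rings, through the flat form. Of the four atoms beside the axis, C9 bears a chlorine, C5 bears a hydrogen, C10 bears a methyl group and C7 bears an aryl ring. Note that C7 and C10 belong to the pyrrole, while C5 and C9 belong to the swinging ring.

The drawing leaves several things open. Which way round does the ring go through the plane of the pyrrole? How far does it swing between the ends and the top? Which atoms come nearest each other on the way? Do the axis and the angle at N12 give way? Does anything else in the molecule move along with the ring? What does the whole passage cost, and does either end lie lower?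

Take the path first. Going through the plane brings C10 past C5 and C7 past C9. The twist about N12-C3 reads 13° at the top, against about 75° at the outset and about 75° at the finish. At the top the dihedral angle C10-N12-C3-C9 comes to -176°. Now follow the atoms in pairs. Where C10 passes C5, the nearest approach is H11···H5 at 1.91 Å. Where C7 passes C9, the nearest approach is C4···Cl2 at 2.86 Å. Then comes the frame around the ring. N12-C3 moves from 1.42 Å at the outset to 1.44 Å at the top and to 1.42 Å at the finish. The angle C7-N12-C3 passes from 125° at the outset to 128° at the top and to 126° at the finish. A turn about C7-C4 comes with the motion. The potential approximates ωB97M-V/def2-TZVPD. Now for the energies. Gas-phase electronic energy is meant, counted from the first minimum. Getting over the top takes a 31.9 kcal/mol barrier. The path was traced from one starting conformer. End minus start is 0.4 kcal/mol, too little to call one the lower. The passage with C10 facing C9 was not computed.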